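Student: For `CC(C)/[CH:3]=[S+:7]/[O-:1].COC(=O)O[CH:9]=[CH2:8]>>COC(=O)O[C@@H:9]1[C@H:3](C(C)C)[S:7][O:1][CH2:8]1`, how high is the barrier, and how much does that number differ from one level of theory to another?

Tutor: Two bonds have to be made: C3-C9 and O1-C8. C3-S7 drops to a single bond. C9-C8 drops to a single bond too. On the sulfine, C3 carries S7 and S7 carries O1; on the alkene, C9 carries the methoxycarbonyloxy group and C8 is the methylene end. In the product, C3, S7, O1, C8 and C9 stand in one ring of five atoms. As drawn, from left to right, this step is a 1,3-dipolar cycloaddition of a sulfine (a thiocarbonyl oxide) to an alkene. This sulfine has two forms, and this step starts from the one with the larger group on carbon across from the oxygen; its barrier and reaction energy count from that form alone.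

The saddle point and the minima on both sides were optimised at B3LYP-D3(BJ)/def2-SVP in gas phase. At the saddle point the reacting atoms form a ring of five atoms, in the endo arrangement. Every other level here is a single point on those geometries. How high does the saddle point stand above the separated molecules? What is the reaction energy? And what do these two numbers become at each other level?

Unless the sentence names something else, read every energy as electronic energy at B3LYP-D3(BJ)/def2-SVP in the gas phase and every barrier as measured from the separated molecules. The calculation gives a barrier of 9.4 kcal/mol above the separated molecules, in electronic energy at B3LYP-D3(BJ)/def2-SVP in the gas phase. Alongside it comes a reaction energy of -43.6 kcal/mol between the separate, relaxed molecules of the two sides, in electronic energy at B3LYP-D3(BJ)/def2-SVP in the gas phase.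

Now change the basis set alone, keeping those geometries. This single point returns a barrier of 9.9 kcal/mol above the separated molecules, in electronic energy at B3LYP-D3(BJ)/6-31G(d)//B3LYP-D3(BJ)/def2-SVP in the gas phase. Its companion is a reaction energy of -43.0 kcal/mol between the separate, relaxed molecules of the two sides, in electronic energy at B3LYP-D3(BJ)/6-31G(d)//B3LYP-D3(BJ)/def2-SVP in the gas phase. With B3LYP-D3(BJ)/def2-SVP as the reference, B3LYP-D3(BJ)/6-31G(d)//B3LYP-D3(BJ)/def2-SVP moves the barrier, counted from the separated molecules, by no more than 0.5 kcal/mol, in electronic energy in the gas phase: the two values count as about the same.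

Next comes a different pair of levels, taken one basis set after the other. The first yields a barrier of 19.9 kcal/mol above the separated molecules, in electronic energy at B3LYP/def2-SVP//B3LYP-D3(BJ)/def2-SVP in the gas phase. Beside it stands a reaction energy of -35.1 kcal/mol between the separate, relaxed molecules of the two sides, in electronic energy at B3LYP/def2-SVP//B3LYP-D3(BJ)/def2-SVP in the gas phase. With B3LYP-D3(BJ)/def2-SVP as the reference, B3LYP/def2-SVP//B3LYP-D3(BJ)/def2-SVP gives a barrier, counted from the separated molecules, that is 10.5 kcal/mol higher, in electronic energy in the gas phase. The second of the pair returns a barrier of 20.4 kcal/mol above the separated molecules, in electronic energy at B3LYP/6-31G(d)//B3LYP-D3(BJ)/def2-SVP in the gas phase. With it comes a reaction energy of -34.4 kcal/mol between the separate, relaxed molecules of the two sides, in electronic energy at B3LYP/6-31G(d)//B3LYP-D3(BJ)/def2-SVP in the gas phase. With B3LYP-D3(BJ)/def2-SVP as the reference, B3LYP/6-31G(d)//B3LYP-D3(BJ)/def2-SVP gives a barrier, counted from the separated molecules, that is 11.0 kcal/mol higher, in electronic energy in the gas phase.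

The final pair again takes one basis set after the other. Its first single point yields a barrier of 12.7 kcal/mol above the separated molecules, in electronic energy at M06-2X/6-31G(d)//B3LYP-D3(BJ)/def2-SVP in the gas phase. Its companion is a reaction energy of -52.2 kcal/mol between the separate, relaxed molecules of the two sides, in electronic energy at M06-2X/6-31G(d)//B3LYP-D3(BJ)/def2-SVP in the gas phase. With B3LYP-D3(BJ)/def2-SVP as the reference, M06-2X/6-31G(d)//B3LYP-D3(BJ)/def2-SVP gives a barrier, counted from the separated molecules, that is 3.3 kcal/mol higher, in electronic energy in the gas phase. The last single point returns a barrier of 21.5 kcal/mol above the separated molecules, in electronic energy at M06-2X/def2-TZVP//B3LYP-D3(BJ)/def2-SVP in the gas phase. Beside it stands a reaction energy of -36.0 kcal/mol between the separate, relaxed molecules of the two sides, in electronic energy at M06-2X/def2-TZVP//B3LYP-D3(BJ)/def2-SVP in the gas phase. With B3LYP-D3(BJ)/def2-SVP as the reference, M06-2X/def2-TZVP//B3LYP-D3(BJ)/def2-SVP gives a barrier, counted from the separated molecules, that is 12.1 kcal/mol higher, in electronic energy in the gas phase.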